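`O=[N+]([O-])c1ccc([C@@H:5]2[CH2:1][CH:6]=[N:2]2)cc1`

How long has C1-C5 become at the moment this ring gives way?

The step runs `O=[N+]([O-])c1ccc([C@@H:5]2[CH2:1][CH:6]=[N:2]2)cc1>>O=[N+]([O-])c1ccc(/[CH:5]=[N:2]\[CH:6]=[CH2:1])cc1`. The step drawn here, read from left to right, is a four-electron ring opening of a 1-azetine.

The reactant holds a four-membered ring with one nitrogen and one double bond in it. Now the atoms by name. C5 carries a hydrogen and a benzene ring, and that benzene ring bears a nitro group opposite the point of attachment. C1 is a methylene carbon between C5 and C6. C6 is joined by the double bond to N2, and N2 is bonded to C5.

What has to change across the arrow? C1-C5 breaks. C1-C6 rises to a double bond, N2-C5 rises to a double bond, and C6-N2 drops to a single bond. The product is an open chain, with the benzene ring still on C5.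

Do these changes run through in a single passage, or does the path pause somewhere on the way? Along the path the bonds change in one stage.

Where, then, does the breaking bond stand at the saddle point? The optimised structures take us from C1-C5 measuring 1.57 Å at the reactant end of the path to C1-C5 measuring 2.16 Å at the transition state. To say how far each bond has come, we need the scale: bond orders are Wiberg bond orders in the IAO basis and charges are IAO charges, at B3LYP-D3(BJ)/def2-SVP. On that scale, C1-C5 stands at 48% of its change in bond order at the transition state. The three bonds that change order show a bond order of 1.31 for C1-C6, a bond order of 1.30 for N2-C5 and a bond order of 1.62 for C6-N2.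

Where does this structure lie between the two ends of the path? The transition state is central.

Does charge gather on the two carbons that part, one of which bears the benzene ring with its nitro group? The methylene end carries a charge of -0.29 e on C1 at the reactant end of the path and a charge of -0.33 e on C1 at the transition state. The ring-bearing carbon has a charge of 0.01 e on C5 at the reactant end of the path and a charge of 0.05 e on C5 at the transition state.

How high is the climb to this saddle point? For the energies, the level is ωB97M-V/def2-TZVP//B3LYP-D3(BJ)/def2-SVP in the gas phase and the energies are given in electronic energy, unless something else is named; a barrier is counted from the minimum at the reactant end of the path. The ring opening meets a 39.0 kcal/mol barrier in electronic energy above the minimum at the reactant end of the path at ωB97M-V/def2-TZVP//B3LYP-D3(BJ)/def2-SVP in the gas phase.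

Does a surrounding continuum change the picture of the climb? Going from the gas phase to the SMD (solvation model based on density) continuum model of acetonitrile at B3LYP-D3(BJ)/def2-SVP, in electronic energy, moves the barrier, counted from the reactant at its lowest located minimum, by 0.7 kcal/mol, which counts as about the same.

Where does the step end? Reaching the open chain `C=C/N=C\c1ccc([N+](=O)[O-])cc1`, the path closes with a reaction energy in electronic energy between the minima at the two ends of the path at ωB97M-V/def2-TZVP//B3LYP-D3(BJ)/def2-SVP in the gas phase that comes to -0.4 kcal/mol.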